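`C[N:3]1N[CH:2](C)[O:4][CH2:7]1`

The ring of atoms in which the bonds change has four members at the saddle point, C2, O4, C7 and N3, and the reaction to keep in front of me is `C[N:3]1N[CH:2](C)[O:4][CH2:7]1>>C[N:3]1N[CH:2]1C.[O:4]=[CH2:7]`. The bonds that change in this step: a carbon-nitrogen bond forms, a carbon-nitrogen bond breaks, a carbon-oxygen bond breaks and a carbon-oxygen single bond becomes a double bond; the members of its class, steps that start from one molecule, drawn from two public data sets and recomputed here, share this pattern. The class takes in which changing bonds share an atom and leaves out all else in a structure; in size the members go up to 10 non-hydrogen atoms.

Start with the reactant, a saturated five-membered ring with no charge on it. Going round: N3, then C7, O4 and C2, and an unlabelled nitrogen carrying one hydrogen joins C2 back to N3. N3 has a methyl group as its third substituent. C2 carries a methyl group and one hydrogen. C7 is a methylene carbon sitting between N3 and O4, and O4 has nothing beyond its two ring bonds. Note for later: C2 and N3 are unbonded in the reactant, with the unlabelled nitrogen between them. Now the changes by label. C2-N3 forms. C2-O4 breaks. C7-N3 breaks. C7-O4 rises to a double bond. One product is a diaziridine, whose new three-membered ring holds C2, N3 and the unlabelled nitrogen; C2 now bears N3 in place of O4, and N3 bears C2 in place of C7. The other product is formaldehyde: O4 now bears C7 alone, through the double bond, and C7 bears O4 and two hydrogens.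

B3LYP-D3(BJ)/def2-SVP, gas phase, for energies, geometries and harmonic frequencies alike; in this class one molecule passes through the saddle point, and both barriers count from the minimum at the reactant end of the path. The energy that vibrations keep at absolute zero, the zero-point energy, differs between starting point and saddle point: that difference is added to the electronic barrier. This step's barrier is 82.6 kcal/mol in electronic energy and 78.1 kcal/mol with zero-point energy: a correction of -4.5 kcal/mol. In the 123 steps counted for this class the median correction is -1.9 kcal/mol, four in five from -2.9 kcal/mol to -1.2 kcal/mol; this step's correction lies under that range. Taking 1.9 kcal/mol off the electronic barrier of each of these steps gave the one with zero-point energy to within 1.0 kcal/mol in at least four cases in five: the margin to keep. Tried on this step: 82.6 kcal/mol with 1.9 kcal/mol taken off comes to 80.7 kcal/mol; the calculation gives 78.1 kcal/mol: 2.6 kcal/mol off, outside the margin.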